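This case begins with what the forecaster could see: the structures, the bonds that change, the level and the medium. No number of the calculation was in its hands. The reaction as drawn is `C[S:3](C)=O.C1CCC([C:2](=[O:1])[O:4][OH:8])C1>>C[S:3](C)(=O)=[O:8].C1CCC([C:2]([OH:1])=[O:4])C1`. The step drawn here, read from left to right, is an oxidation of a sulfoxide to a sulfone by a peracid. Partner A is `C[S:3](C)=O`, which bears S3, and partner B is `[O:1]=[C:2]([O:4][OH:8])C1CCCC1`, which bears O1, C2, O4, O8 and H8.

The drawing can be read directly. S3 bears two methyl groups and one oxygen. In the other molecule, C2 stands on a five-membered carbon ring, carries O1 by a double bond and O4 by a single bond, and O4 leads through O8 to H8. Reading across the arrow, S3-O8 forms and H8-O1 forms, while O8-H8 breaks and O8-O4 breaks. O4-C2 rises to a double bond and C2-O1 drops to a single bond. The new acid therefore holds the former H8 on O1, and the oxygen O8 has moved over to sulfur.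

The forecaster reasoned that S3 would attack O8 along the axis of the O8-O4 bond. It expected H8 to swing across to O1 within one cyclic arrangement. The forecaster thought that S3 would be a weakened nucleophile because it already carries an oxygen. It argued that this would push the saddle point toward a developed S3-O8 contact. The forecaster reasoned that the strong new sulfur-oxygen bond would compensate for the cleaved peroxide bond, and it judged the barrier above the complex of the two partners accordingly. It pictured the S3-O8 contact as partly formed. It also pictured H8 still mostly on O8 with a developing contact to O1. The forecaster concluded that the transition state would sit centrally along the path.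

The calculation takes up these questions one at a time, starting with the saddle point itself, which has a single imaginary frequency of 336i cm-1. Along the path the bonds change in one stage. The optimised structure has S3-O8 measuring 2.09 Å at the transition state. The forecast of 2.05 Å for S3-O8 came out 0.04 Å too short, which counts as a hit. Across the proton's path, the same structure has H8-O1 measuring 1.65 Å. For this second contact, the forecast of 1.55 Å for H8-O1 came out 0.10 Å too short, which counts as a hit. The two breaking bonds begin with O8-H8 measuring 0.99 Å at the reactant end of the path and O8-O4 measuring 1.43 Å. The saddle point then has O8-H8 measuring 1.01 Å at the transition state and O8-O4 measuring 1.82 Å.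

How far have the four bonds come at that point? By bond order is meant the Wiberg bond order in the IAO basis, by charge the IAO charge, at B3LYP-D3(BJ)/def2-SVP. Among the new contacts, the bond order of S3-O8 at the transition state, 0.35, is larger than that of H8-O1, 0.15. Among the old bonds, the bond order of O8-O4 at the transition state, 0.50, is smaller than that of O8-H8, 0.72. Around C2, the acid group shows an O4-C2 bond order of 1.31 at the transition state and a C2-O1 bond order of 1.58. O8-O4 has made 49% of its change in bond order, and S3-O8 has made 32% of its change in bond order. H8-O1 has made 12% of its change in bond order, and O8-H8 has made 7% of its change in bond order. The four forming and breaking bonds have made 25% of their change in bond order on average. Turning to the place of the saddle point on the path, the blind forecast that the transition state would be central does not hold: the saddle point is early.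

What of the sequence of events? Along the path S3-O8 lags behind O8-O4, and along the path H8-O1 lags behind S3-O8. Along the path H8-O1 and O8-H8 change together. The motion across the saddle point can be read from the imaginary mode: O8-O4 makes up 51% of the stretching of the four forming and breaking bonds in the imaginary mode, and S3-O8 makes up 45% of the stretching of the four forming and breaking bonds in the imaginary mode.

Next comes the direction of electron flow between the molecules. The gap from the HOMO of partner A to the LUMO of partner B at B3LYP-D3(BJ)/def2-SVP, 5.8 eV, is smaller than the gap from the HOMO of partner B to the LUMO of partner A at B3LYP-D3(BJ)/def2-SVP, 8.8 eV. Partner A has given up 0.43 e of charge at the transition state, and partner B has taken up 0.43 e of charge at the transition state.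

For the energies, what follows is electronic energy at ωB97M-V/def2-TZVP on geometries from B3LYP-D3(BJ)/def2-SVP in the gas phase wherever nothing else is named, with each barrier counted from the complex of the two partners. The cost of reaching the saddle geometry falls on the two partners as follows: the electronic distortion energy of partner A at B3LYP-D3(BJ)/def2-SVP in the gas phase, 1.7 kcal/mol, is smaller than that of partner B, 24.0 kcal/mol. Against that stands an electronic interaction energy of -19.6 kcal/mol between the two distorted partners at the transition state at B3LYP-D3(BJ)/def2-SVP in the gas phase. Over the whole path, the calculation arrives at a reaction energy in electronic energy between the minima at the two ends of the path at ωB97M-V/def2-TZVP//B3LYP-D3(BJ)/def2-SVP in the gas phase that comes to -79.7 kcal/mol. The remaining question is the height of the climb. The barrier in electronic energy above the complex of the two partners in the gas phase, always with the saddle point and the minima on both sides as optimised at B3LYP-D3(BJ)/def2-SVP, comes to 13.9 kcal/mol at B3LYP-D3(BJ)/def2-SVP, 26.2 kcal/mol at M06-2X/6-311+G(d,p), 16.2 kcal/mol at PBE0-D3(BJ)/def2-SVP, 20.9 kcal/mol at ωB97X-D/6-311+G(d,p) and 22.7 kcal/mol at ωB97M-V/def2-TZVP. The blind forecast of 17.0 kcal/mol for the barrier in electronic energy above the complex of the two partners at ωB97M-V/def2-TZVP//B3LYP-D3(BJ)/def2-SVP in the gas phase came out 5.7 kcal/mol too low.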